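I read the drawing. The ring of `C[C:4]1=[CH:1]C=[C:7](C(=O)C(F)(F)F)[CH2:5][CH2:9]1` has six atoms, and C5 and C9 are its two methylene carbons, joined to each other. C5 stands next to C7, which carries the trifluoroacetyl group. C9 stands next to C4, which carries the methyl group. In `Cl[C:8]#[CH:12]`, C8 carries the chlorine and C12 carries a hydrogen. Now the whole change: `C[C:4]1=[CH:1]C=[C:7](C(=O)C(F)(F)F)[CH2:5][CH2:9]1.Cl[C:8]#[CH:12]>>C[c:4]1[cH:1]c[c:7](C(=O)C(F)(F)F)[cH:5][cH:9]1.Cl[CH:8]=[CH2:12]`.

I follow the hydrogens. H5 leaves C5 and lands on C12. H9 leaves C9 and lands on C8. So two bonds form, H5-C12 and H9-C8, and two break, H5-C5 and C9-H9. C5-C9 gains double-bond character in the drawn product ring. The ring ends as `Cc1ccc(C(=O)C(F)(F)F)cc1` and the triple bond between C8 and C12 ends as the double bond of `C=CCl`.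

The step drawn here, read from left to right, is a transfer of two hydrogens from a cyclohexadiene to an alkyne, drawn as one step.

Now the path. The saddle point and the minima on both sides were optimised at B3LYP-D3(BJ)/def2-SVP in the gas phase. Every other level here is a single point on those geometries. How high is the saddle point? How far does that number differ from one level to the next? What follows is electronic energy at B3LYP-D3(BJ)/def2-SVP in the gas phase, with each barrier counted from the separated molecules, wherever nothing else is named.

I take the other levels one by one, in the order of their names. One name shares its first part with the level of the geometries, and I begin there: in electronic energy in the gas phase, the change from B3LYP-D3(BJ)/def2-SVP to B3LYP-D3(BJ)/def2-TZVP//B3LYP-D3(BJ)/def2-SVP raises the barrier, counted from the separated molecules, by 4.1 kcal/mol. Two names remain, and they share a first part of their own. Next, in electronic energy in the gas phase, the change from B3LYP-D3(BJ)/def2-SVP to M06-2X/6-311+G(d,p)//B3LYP-D3(BJ)/def2-SVP raises the barrier, counted from the separated molecules, by 9.9 kcal/mol. Then the remaining name: in electronic energy in the gas phase, the change from B3LYP-D3(BJ)/def2-SVP to M06-2X/def2-TZVP//B3LYP-D3(BJ)/def2-SVP raises the barrier, counted from the separated molecules, by 11.3 kcal/mol.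

Now the heights themselves, in the same order. Keeping the structures of the saddle point and of the minima on both sides as B3LYP-D3(BJ)/def2-SVP gave them, the barrier in electronic energy above the separated molecules in the gas phase is 21.3 kcal/mol at B3LYP-D3(BJ)/def2-SVP, 25.4 kcal/mol at B3LYP-D3(BJ)/def2-TZVP, 31.2 kcal/mol at M06-2X/6-311+G(d,p) and 32.6 kcal/mol at M06-2X/def2-TZVP.

One question remains: how far apart do the two sides of the step lie? I begin with the level of the geometries, which has a reaction energy that comes to -55.6 kcal/mol between the separate, relaxed molecules of the two sides, in electronic energy at B3LYP-D3(BJ)/def2-SVP in the gas phase. In the same order as before, I write down a reaction energy that comes to -54.6 kcal/mol between the separate, relaxed molecules of the two sides, in electronic energy at B3LYP-D3(BJ)/def2-TZVP//B3LYP-D3(BJ)/def2-SVP in the gas phase. Next comes a reaction energy that comes to -52.3 kcal/mol between the separate, relaxed molecules of the two sides, in electronic energy at M06-2X/6-311+G(d,p)//B3LYP-D3(BJ)/def2-SVP in the gas phase. The step closes with a reaction energy that comes to -51.3 kcal/mol between the separate, relaxed molecules of the two sides, in electronic energy at M06-2X/def2-TZVP//B3LYP-D3(BJ)/def2-SVP in the gas phase.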